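The beta-lactone `C/C(=[C:9]1/[CH2:8][C:6](=O)[O:2]1)C1CCC1` has a ring of four atoms. O2 is bonded to the carbonyl carbon C6 and to the alkene carbon C9, and C8, a methylene group, links C6 to C9. The exocyclic double bond at C9 leads to a carbon that bears a methyl group and a cyclobutyl group. C8 carries hydrogen alone. The step as drawn is `C/C(C1CCC1)=[C:9]1/[CH2:8][C:6](=O)[O:2]1>>CC(C1CCC1)=[C:9]=[O:2].O=[C:6]=[CH2:8]`. The step drawn here, read from left to right, is a [2+2] cycloreversion of a 4-alkylidene beta-lactone to two ketenes. Two bonds break, C8-C9 and C6-O2. C8-C6 rises to a double bond, and O2-C9 rises to a double bond. The fragment carrying the methyl and cyclobutyl groups leaves as `CC(=C=O)C1CCC1`, the other as `C=C=O`.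

A forecaster would start from these structures alone. The forecaster reasoned that two ketenes should lie above the closed ester in energy, and it judged that the barrier should reflect this. The forecaster thought that C6-O2 should stretch first because this bond would be the more polar and the weaker of the two. It reasoned that C8-C9 would lengthen only afterward. The forecaster expected this strong imbalance to give a path in two recognizable stages. The forecaster reasoned that an uphill step should place its transition state late, close to the products.

The calculation now takes over from the structures. What follows is electronic energy at B3LYP-D3(BJ)/def2-SVP in the gas phase wherever nothing else is named, with each barrier counted from the minimum at the reactant end of the path. In addition, the bond orders are of Wiberg's kind, in the IAO basis. Along the path, the bonds to look at are C6-O2 and C8-C9: 24% into the stretch of the path in which the bonds change, the electronic energy at B3LYP-D3(BJ)/def2-SVP in the gas phase stands at 37.5 kcal/mol above the minimum at the reactant end of the path; C8-C9 is 1.53 Å long (bond order 0.93), C6-O2 is 1.78 Å long (0.60).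

Where does the transition state lie? The transition state lies at 58% of the stretch of the path in which the bonds change. The blind forecast that the transition state would be late does not hold: judged by how far the bond changes have come at the transition state, 56% on average (under 40% early, over 60% late), the transition state is central; the per cent of the stretch says where it lies on the way, which is another measure.

How high is the barrier? The calculation gives a 54.1 kcal/mol barrier in electronic energy above the minimum at the reactant end of the path at ωB97M-V/def2-TZVP//B3LYP-D3(BJ)/def2-SVP in the gas phase. The path itself has a 51.5 kcal/mol barrier in electronic energy above the minimum at the reactant end of the path at B3LYP-D3(BJ)/def2-SVP in the gas phase. The blind forecast of 44.0 kcal/mol for the barrier in electronic energy above the minimum at the reactant end of the path at B3LYP-D3(BJ)/def2-SVP in the gas phase was 7.5 kcal/mol too low.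

Do C6-O2 and C8-C9 change together or one after the other? The blind forecast that C6-O2 would change before C8-C9 along the path holds: along the path C8-C9 lags behind C6-O2. In figures, C6-O2 reaches half of its change at 30% of the stretch of the path in which the bonds change, and C8-C9 reaches half of its change at 71% of that stretch. As for the shape of the path, the blind forecast that the path would run in two stages does not hold: along the path the bonds change in one stage.

Beyond the transition state, the bond to watch is C8-C9: 76% into the stretch of the path in which the bonds change, the electronic energy at B3LYP-D3(BJ)/def2-SVP in the gas phase stands at 48.9 kcal/mol above the minimum at the reactant end of the path; C8-C9 is 1.93 Å long (bond order 0.40), C6-O2 is 2.72 Å long (0.07). At 76% of that stretch the path is not yet at its end: the energy there lies 24.4 kcal/mol above the minimum at the product end of the path. The step has a 24.5 kcal/mol reaction energy in electronic energy between the minima at the two ends of the path at B3LYP-D3(BJ)/def2-SVP in the gas phase.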